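`c1ccc(Cc2ccc[n:5][c:2]2[N:4]=[N+:8]=[N-:1])cc1`

Notes for later, working from the drawing alone. C2 sits in a six-membered ring of five carbons and one nitrogen, and it carries the azide chain: N4 is bonded to C2, N8 stands in the middle with a formal plus charge, and N1 is at the end of the chain with a formal minus charge. Right beside C2 in the same ring stands N5, the ring nitrogen. The ring carbon on the other side of C2 carries a benzyl group, a methylene link out to a phenyl ring. Three unsubstituted ring carbons complete the ring between that carbon and N5.

The whole step, with labels on the reacting atoms: `c1ccc(Cc2ccc[n:5][c:2]2[N:4]=[N+:8]=[N-:1])cc1>>c1ccc(Cc2ccc[n:5]3[n:1][n:8][n:4][c:2]23)cc1`.

As drawn, from left to right, this step is an azide-tetrazole ring closure.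

Now read the two sides against each other. On the left, N1 is bonded to N8 alone, and N5 is bonded to its two ring neighbours. On the right, N1 is bonded to N8 and to N5, so N5-N1 forms, and it is the one new bond in the drawing. The connections C2 to N4, N4 to N8 and N8 to N1 are all still there on the right. The product has a five-membered ring of four nitrogens and one carbon, fused to the six-membered ring. The formal charges of the azide chain are gone from the drawing. The benzyl group stands on the same ring carbon on both sides, and its phenyl ring looks the same in both structures.

Two conventions for these notes: barriers are counted from the minimum at the reactant end of the path; unless something else is named they are given in electronic energy, in the gas phase, at B3LYP-D3(BJ)/def2-SVP; by bond order is meant the Wiberg bond order in the IAO basis, by charge the IAO charge.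

The atoms to watch along the path are N5 and N1: at 1% of the stretch of the path in which the bonds change the electronic energy at B3LYP-D3(BJ)/def2-SVP in the gas phase is 12.8 kcal/mol above the minimum at the reactant end of the path, with N5-N1 at 2.47 Å (bond order 0.08).

Where does the transition state lie? The transition state lies at 46% of the stretch of the path in which the bonds change.

How high does it stand? The calculation gives a 19.1 kcal/mol barrier in electronic energy above the minimum at the reactant end of the path at B3LYP-D3(BJ)/def2-SVP in the gas phase, beside a 19.0 kcal/mol barrier in electronic energy above the minimum at the reactant end of the path at ωB97M-V/def2-TZVP//B3LYP-D3(BJ)/def2-SVP in the gas phase.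

What kind of transition state is this, early or late? Judged by how far the bond changes have come, the transition state is early.

How many stages does the path have? The path has a single stage.

At what point does the new bond reach its midway mark? N5-N1 is half changed at 60% of the stretch of the path in which the bonds change.

Then N5 and N1 once again: at 97% of the stretch of the path in which the bonds change the electronic energy at B3LYP-D3(BJ)/def2-SVP in the gas phase is 3.3 kcal/mol above the minimum at the reactant end of the path, with N5-N1 at 1.44 Å (bond order 1.09).

The point at 97% of that stretch is not the path's end: its energy stands 4.1 kcal/mol above the minimum at the product end of the path.

In the calculation the whole step has a reaction energy of -0.8 kcal/mol in electronic energy between the minima at the two ends of the path at B3LYP-D3(BJ)/def2-SVP in the gas phase.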